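The drawn reaction is `C[SiH:9](C)[O:4]/[CH:8]=[CH:5]\[C:6](c1ncco1)=[O:3]>>C[SiH:9](C)[O:3]/[C:6](c1ncco1)=[CH:5]\[CH:8]=[O:4]`. On the left Si9 carries two methyl groups and one hydrogen and is bonded to O4. O4 stands on C8, which is double-bonded to C5. C5 is joined to C6, and C6 holds the carbonyl oxygen O3 and the oxazole ring. On the right Si9 stands on O3, C6 still holds the oxazole ring, and C8 is an aldehyde carbon.

Which bonds change? The O3-Si9 bond forms and the O4-Si9 bond breaks. C6-C5 rises to a double bond and C8-O4 rises to a double bond. O3-C6 drops to a single bond and C5-C8 drops to a single bond. The step drawn here, read from left to right, is a 1,5-shift of a silyl group between the two oxygens of a silyl enol ether of a 1,3-dicarbonyl compound.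

What would one expect from these structures alone? The forecaster reasoned that the cis arrangement of the chain would place O3 and O4 close together. It pictured silicon bound to both oxygens at once and pentacoordinate. The forecaster thought that silicon would accept the extra ligand readily. The forecaster reasoned that the bridge was already delocalized, so that reorganising it should cost little.

For the two ends of the step, the reactant would benefit from its ketone carbonyl and the conjugation of that carbonyl with the oxazole ring. The product would benefit from a more substituted enol ether and a push-pull arrangement between the siloxy group and the aldehyde. The forecaster judged that these would largely cancel, and that the ketone would leave the reactant side slightly favoured. The step should then be close to thermoneutral and marginally uphill.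

How high is the barrier? What follows is electronic energy at ωB97M-V/def2-TZVP on geometries from B3LYP-D3(BJ)/def2-SVP in the gas phase wherever nothing else is named, with each barrier counted from the reactant at its lowest located minimum. The calculation arrives at a barrier in electronic energy above the reactant at its lowest located minimum at ωB97M-V/def2-TZVP//B3LYP-D3(BJ)/def2-SVP in the gas phase that comes to 9.3 kcal/mol. The blind forecast of 20.0 kcal/mol for the barrier in electronic energy above the reactant at its lowest located minimum at ωB97M-V/def2-TZVP//B3LYP-D3(BJ)/def2-SVP in the gas phase lies 10.7 kcal/mol over the calculated value.

What happens to that number as the kind of energy changes? Zero-point energy is the opening correction. The step then has a barrier in electronic energy with zero-point energy above the reactant at its lowest located minimum at ωB97M-V/def2-TZVP//B3LYP-D3(BJ)/def2-SVP in the gas phase that comes to 9.2 kcal/mol. Going from electronic energy to electronic energy with zero-point energy at B3LYP-D3(BJ)/def2-SVP in the gas phase moves the barrier, counted from the reactant at its lowest located minimum, by 0.0 kcal/mol, which counts as about the same.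

The enthalpy of activation is the enthalpy difference between the saddle point and the reactant, which corrects the electronic difference for zero-point and thermal energy. On this count the step shows a barrier in enthalpy above the reactant at its lowest located minimum at ωB97M-V/def2-TZVP//B3LYP-D3(BJ)/def2-SVP in the gas phase that comes to 8.5 kcal/mol. Going from electronic energy to enthalpy at B3LYP-D3(BJ)/def2-SVP in the gas phase moves the barrier, counted from the reactant at its lowest located minimum, by 0.8 kcal/mol, which counts as about the same.

The step next has a barrier in free energy (harmonic, 1 atm) above the reactant at its lowest located minimum at ωB97M-V/def2-TZVP//B3LYP-D3(BJ)/def2-SVP in the gas phase that comes to 10.7 kcal/mol. Going from electronic energy to free energy (harmonic, 1 atm) at B3LYP-D3(BJ)/def2-SVP in the gas phase raises the barrier, counted from the reactant at its lowest located minimum, by 1.4 kcal/mol. The treatment of the low modes is the following question, and the calculation answers with a barrier in free energy (low modes after Grimme, 1 atm) above the reactant at its lowest located minimum at ωB97M-V/def2-TZVP//B3LYP-D3(BJ)/def2-SVP in the gas phase that comes to 10.3 kcal/mol.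

The standard state remains. The step shows a barrier in free energy (harmonic, 1 M) above the reactant at its lowest located minimum at ωB97M-V/def2-TZVP//B3LYP-D3(BJ)/def2-SVP in the gas phase that comes to 10.7 kcal/mol. Going from electronic energy to free energy (harmonic, 1 M) at B3LYP-D3(BJ)/def2-SVP in the gas phase raises the barrier, counted from the reactant at its lowest located minimum, by 1.4 kcal/mol. Its counterpart is a barrier in free energy (low modes after Grimme, 1 M) above the reactant at its lowest located minimum at ωB97M-V/def2-TZVP//B3LYP-D3(BJ)/def2-SVP in the gas phase that comes to 10.3 kcal/mol.

Where does the step lead? The step has a reaction energy in electronic energy between the minima at the two ends of the path at ωB97M-V/def2-TZVP//B3LYP-D3(BJ)/def2-SVP in the gas phase that comes to 1.2 kcal/mol. It also shows a reaction energy in electronic energy between the minima at the two ends of the path at B3LYP-D3(BJ)/def2-SVP in the gas phase that comes to 0.4 kcal/mol. The calculation adds a reaction energy in electronic energy between the separate, relaxed molecules of the two sides at ωB97M-V/def2-TZVP//B3LYP-D3(BJ)/def2-SVP in the gas phase that comes to -0.1 kcal/mol. As for the balance of the two sides, the blind forecast of 1.5 kcal/mol for the reaction energy in electronic energy between the separate, relaxed molecules of the two sides at ωB97M-V/def2-TZVP//B3LYP-D3(BJ)/def2-SVP in the gas phase lies 1.6 kcal/mol over the calculated value and counts as a hit.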